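How far along its path does the saddle point of this step lie, and does that go with the other steps of its class?

Start with what the drawing shows: `O=[c:2]1[o:9][c:8](-c2cccc(-c3cccnc3)c2)[n:1][s:6]1>>O=[C:2]=[O:9].c1cncc(-c2cccc([C:8]#[N+:1][S-:6])c2)c1`. On the left stands one molecule, built around a five-membered ring. Going round that ring, the atoms are C2, O9, C8, N1 and S6, and S6 closes the ring back to C2. Two of these atoms carry a group outside the ring. C2 bears an oxygen joined by a double bond, which makes it a carbonyl carbon, and its neighbours inside the ring are S6 and O9. C8 bears a phenyl ring, directly bonded, and its neighbours inside the ring are O9 and N1. That phenyl ring carries a pyridine ring at its meta position, joined through the carbon next but one to the pyridine nitrogen. S6, N1 and O9 carry nothing beyond their two ring neighbours. No hydrogen stands on any of the five ring atoms. The phenyl and pyridine rings are drawn the same on both sides of the arrow.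

As drawn, from left to right, this step is a loss of carbon dioxide from a 1,3,4-oxathiazol-2-one to a nitrile sulfide.

Now the step, bond by bond. Two bonds break, both of them in the ring: C8-O9 and S6-C2. Cutting them divides the ring into two fragments: C2 with O9 and the carbonyl oxygen on one side, and C8, N1 and S6 on the other. The two remaining changes lie in bonds that stay in place. C2-O9 rises to a double bond, and C2 then holds two oxygens by double bonds: this fragment leaves as carbon dioxide, `O=C=O`. C8-N1 rises to a triple bond. The second product is `[S-:6][N+:1]#[C:8]c1cccc(-c2cccnc2)c1`: a chain of C8, N1 and S6 on the same phenyl ring, with a formal positive charge on N1 and a formal negative charge on S6. The reactant carries no formal charges as drawn. One molecule goes in and two come out, and every atom of the reactant is found in one of the two products. A path traced from the saddle point down to both ends joins these structures, and the question is where on it the saddle point stands.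

How far a bond has come means the share that it has made of its change in Wiberg bond order between the path's two ends; energies are electronic, at B3LYP-D3(BJ)/def2-SVP, in the gas phase, counted from the minimum at the reactant end of the path. The step has a barrier of 34.2 kcal/mol and a reaction energy of +8.8 kcal/mol. At the saddle point C8-O9 measures 2.05 Å (bond order 0.27) and S6-C2 measures 2.21 Å (bond order 0.51). The 44 steps of its class, computed alike, have a median of 62% for how far the two breaking bonds have come at the saddle point, and eight of ten lie between 61% and 63%; here it is 62% on the mean: this step lies at that median. Cut in two at their median reaction energy, +8.6 kcal/mol, these steps stand so: the less uphill half has its saddle points at a median of 62%, the other half at 62%: within a point of each other: in this class the two halves do not part; this step is of the more uphill half. From class to class: of the 87 classes computed alike, the third whose median reaction energies are the most downhill (-107.9 kcal/mol to -31.5 kcal/mol) has its classes' saddle points at a median of 27%, the middle third 39%, the third at the uphill end (-9.5 kcal/mol to +39.7 kcal/mol) 51%; this step's class, at +8.6 kcal/mol, is of the last third; for related steps textbooks know this direction, the more downhill the earlier the saddle point, as the Hammond postulate. In 100 of every 100 steps of this step's class the bond that stands in C8-O9's place is further along at the saddle point than the one in S6-C2's, in 0 the other way round; in 0 the two are level or no call can be made; in this step C8-O9 is the further along. A next step of this step's class has one point to allow for around the class's median: eight of ten or more of its steps keep within that. With the geometries unchanged, a better level, ωB97M-V/def2-TZVP, gives this step a barrier of 42.0 kcal/mol. ωB97M-V/def2-TZVP also gives this step a reaction energy of +17.7 kcal/mol, though it may overshoot there. At ωB97M-V/def2-TZVP the median reaction energy for this step's class would be about +18 kcal/mol in place of +8.6 kcal/mol.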